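Bonds to make and break, read straight off the drawing: `Cl[C:4](=[CH2:7])[CH:6]=[O:8].C1CO[CH:2]=[CH:1]C1>>Cl[C:4]1=[CH:6][O:8][C@@H:1]2CCCO[C@@H:2]2[CH2:7]1`. The step drawn here, read from left to right, is a hetero-Diels-Alder reaction of a heterodiene with an alkene. New on the product side: C7-C2 and O8-C1, two bonds, each joining the two molecules. No bond is lost whole. C7-C4 drops to a single bond, C6-O8 drops to a single bond, and C2-C1 drops to a single bond. C4-C6 rises to a double bond, the one double bond left in the drawn product. Left side, the heterodiene: an open-chain aldehyde of three carbons, its reacting chain running C7, C4, C6, O8. Note for later: C7 is a bare methylene end, C4 carries the chlorine, and C6 is the aldehyde carbon with its one hydrogen. Right side, the alkene: a cyclic enol ether, a six-membered ring of five carbons and one oxygen. C2 carries the ring oxygen directly, C1 carries a ring methylene, and each has one hydrogen. Product side: one molecule, two six-membered rings sharing C2-C1, with one oxygen in each ring. C1 and C2 are both drawn as stereocentres there. The two reaction energies told here are taken between the separate, relaxed molecules of the two sides, as the product side's energy less the reactant side's; the class is one in which two molecules become one; energies, geometries and harmonic frequencies alike come from B3LYP-D3(BJ)/def2-SVP, gas phase. A correction of +5.2 kcal/mol leads from this step's reaction energy of -31.3 kcal/mol in electronic energy to -26.1 kcal/mol with zero-point energy. Zero-point energy is what vibrations hold even at absolute zero; two molecules end as one, so free motion has turned into further vibrations, and the product side holds more zero-point energy. Leaving the class aside and counting all 22,029 computed steps in which two molecules become one, none larger than 28 non-hydrogen atoms, around a median of +4.5 kcal/mol, four in five of the corrections lie from +3.4 kcal/mol to +5.6 kcal/mol; without a class to go by, the estimate is the electronic reaction energy plus 4.5 kcal/mol, give or take 1.1 kcal/mol. That margin comes from the classes counted, most of them cycloadditions, and holds less often outside them. Within the class, over 174 counted steps, the correction has its median at +5.3 kcal/mol; +4.9 kcal/mol to +6.0 kcal/mol holds four of five; the step told here stands inside that range. The reaction energy with zero-point energy of a further step of this class is estimated by its electronic reaction energy plus 5.3 kcal/mol, the margin being 0.7 kcal/mol, that range's farthest reach from its median; such a margin covers the correction alone and says nothing of how accurate either reaction energy is. On this step the coarser rule gives -26.8 kcal/mol against -26.1 kcal/mol computed: 0.7 kcal/mol apart, inside the coarser rule's margin of 1.1 kcal/mol. The class's rule yields -31.3 kcal/mol plus 5.3 kcal/mol, that is -26.0 kcal/mol, and leaves 0.1 kcal/mol to the computed -26.1 kcal/mol: inside the class's margin of 0.7 kcal/mol; here the class's rule comes nearer.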